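A student asks: when this boron compound meets the aldehyde, which bonds change, in what order, and how high is the climb?

Start with what sits on the reacting atoms. In `C1CO[B:8]([CH2:9][CH:6]=[CH2:3])O1` the boron atom B8 carries two oxygens of a five-membered ring and a three-carbon chain, bound through C9, with the double bond drawn between C6 and C3. In `CCC[CH:2]=[O:1]` the carbonyl carbon C2 carries a propyl chain and a hydrogen, and it is double-bonded to O1. The step as drawn is `C1CO[B:8]([CH2:9][CH:6]=[CH2:3])O1.CCC[CH:2]=[O:1]>>CCC[C@@H:2]([CH2:3][CH:6]=[CH2:9])[O:1][B:8]1OCCO1`.

The step drawn here, read from left to right, is an allylboration of an aldehyde.

Comparing the two sides, C3-C2 forms, B8-O1 forms and C9-B8 breaks. C3-C6 drops to a single bond, C6-C9 rises to a double bond, and O1-C2 drops to a single bond. At the transition state the reacting atoms form a ring of six atoms, and its shape is a boat.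

What would one expect from these structures alone? The forecaster reasoned that the two ring oxygens on B8 would temper its Lewis acidity. It expected B8-O1 to develop first, and it thought C9-B8 would be released as the allyl unit slid over. It pictured the boron-oxygen contact largely in place at the saddle point, with C9-B8 still mostly intact. That picture should put the transition state near the centre. The forecaster reasoned that a simple aliphatic aldehyde would offer little activation. The boat should also force eclipsing across the forming ring and add to the barrier. It expected a path in a single stage, with one saddle point and no intermediate.

Now let us walk along the path. Barriers are counted from the complex of the two partners; unless something else is named they are given in electronic energy, in the gas phase, at B3LYP-D3(BJ)/def2-SVP. Likewise, by bond order is meant the Wiberg bond order in the IAO basis.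

Watch B8-O1 at this point, with C3-C2 and C9-B8 beside it: at 24% of the stretch of the path in which the bonds change the electronic energy at B3LYP-D3(BJ)/def2-SVP in the gas phase is 11.4 kcal/mol above the complex of the two partners, with C3-C2 at 2.90 Å (bond order 0.04), B8-O1 at 1.84 Å (0.39), C9-B8 at 1.63 Å (0.88).

Where does the transition state lie? The transition state comes at 59% of the stretch of the path in which the bonds change. The blind forecast that the transition state would be central holds: the three forming and breaking bonds have made 42% of their change in bond order at the transition state, on average: by that measure (under 40% early, over 60% late) it is central; where it lies on the way, in per cent of the stretch, is another measure.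

How high is that saddle point? The calculation gives a barrier of 19.7 kcal/mol in electronic energy above the complex of the two partners at ωB97M-V/def2-TZVP//B3LYP-D3(BJ)/def2-SVP in the gas phase. Beside it stands a barrier of 15.6 kcal/mol in electronic energy above the complex of the two partners at B3LYP-D3(BJ)/def2-SVP in the gas phase. The blind forecast of 18.0 kcal/mol for the barrier in electronic energy above the complex of the two partners at B3LYP-D3(BJ)/def2-SVP in the gas phase came out 2.4 kcal/mol too high.

Do the bonds change together or one after the other? The blind forecast that B8-O1 would change before C9-B8 along the path holds: along the path B8-O1 changes before C9-B8. Along the path C3-C2 and C9-B8 change together. The blind forecast that the path would run in one stage holds: the path runs in one stage.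

Now look again at C3-C2 and C9-B8, the pair just named: at 74% of the stretch of the path in which the bonds change the electronic energy at B3LYP-D3(BJ)/def2-SVP in the gas phase is 9.8 kcal/mol above the complex of the two partners, with C3-C2 at 1.94 Å (bond order 0.67), B8-O1 at 1.43 Å (0.92), C9-B8 at 1.97 Å (0.38). At 74% of that stretch the path is not yet at its end: the energy there lies 42.4 kcal/mol above the minimum at the product end of the path. Next comes a reaction energy of -32.6 kcal/mol in electronic energy between the minima at the two ends of the path at B3LYP-D3(BJ)/def2-SVP in the gas phase.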